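Take the reaction as drawn, `C/[N:3]=[CH:8]/[O:6][C:5](=O)c1cccc(C(F)(F)F)c1>>C[N:3]([CH:8]=[O:6])[C:5](=O)c1cccc(C(F)(F)F)c1`, and look at what sits on each reacting atom. N3 carries a methyl group and is double-bonded to C8. C8 has one hydrogen and a single bond to O6. O6 links C8 to C5, and C5 is a carbonyl carbon joined to a benzene ring. That ring has a trifluoromethyl group meta to the carbonyl. Counting along the chain, N3 and C5 are three bonds apart: N3 to C8, C8 to O6, O6 to C5.

Now the product side, `C[N:3]([CH:8]=[O:6])[C:5](=O)c1cccc(C(F)(F)F)c1`. Here N3 holds three carbons: the methyl carbon, C8 and C5. C8 is a formyl carbon, with its hydrogen and a double bond to O6, and C5 keeps its own carbonyl oxygen and the ring. Nothing enters or leaves: both sides hold the same atoms, so this is a rearrangement of a single molecule. Read the way a synthetic chemist reads a drawing, the acyl group has moved from oxygen to nitrogen, and the one-carbon unit between them has gone from the imine form to the formyl form. At C5 one bond forms, N3-C5, and one breaks, O6-C5. The other two changes sit on C8, where the double bond passes from nitrogen to oxygen. How high is the barrier to this move of C5?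

Each number in a solvent rests on single points at the gas-phase geometries, in electronic energy at B3LYP-D3(BJ)/def2-SVP, and is set against the gas phase; the barrier is counted from the minimum at the reactant end of the path; up to 0.5 kcal/mol counts as about the same. For the move of C5 from O6 to N3 the calculation finds a barrier of 20.6 kcal/mol in the gas phase. Acetonitrile lowers the barrier by 0.6 kcal/mol in the conductor-like model and lowers it by 0.6 kcal/mol in SMD. Toluene lowers the barrier by 0.3 kcal/mol in the conductor-like model and lowers it by 0.9 kcal/mol in SMD: the first counts as about the same as in the gas phase. Acetonitrile and toluene leave the barrier about where the other does, 0.3 kcal/mol apart, both in the conductor-like model. The methyl group stays on N3 from one side of the drawing to the other. The charges are IAO charges. The labelled atoms are N3, the imine nitrogen with its methyl group; C8, the carbon with one hydrogen; O6, the oxygen that links C8 to C5; and C5, the carbonyl carbon on the ring: N3-C5 forms, O6-C5 breaks, C8-O6 rises to a double bond and C8-N3 drops to a single bond. The labelled atoms bear about as much charge, whatever its sign, at the transition state as at the reactant end of the path. In every 100 steps computed alike whose labelled atoms bear about as much charge, signs aside, at the transition state, acetonitrile in the conductor-like model lowers the barrier in 46, raises it in 18 and leaves it about the same in 36: this step belongs to the 46 with the lower barrier; in SMD acetonitrile lowers this step's barrier.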